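Which groups sit on the reacting atoms? The reaction as drawn is `O=[C:6]=[C:8](Cl)Cl.C[C:7]#[C:3]C(F)(F)F>>C[C:7]1=[C:3](C(F)(F)F)[C:8](Cl)(Cl)[C:6]1=O`. In `O=[C:6]=[C:8](Cl)Cl`, C6 carries the oxygen, C8 carries two chlorines, and a double bond joins the two carbons. In `C[C:7]#[C:3]C(F)(F)F`, C7 carries a methyl group, C3 carries a trifluoromethyl group, and a triple bond joins the two carbons. As drawn, from left to right, this step is a [2+2] cycloaddition of a ketene with an alkyne to a cyclobutenone.

The drawing settles what has to change. C8-C3 forms and C6-C7 forms. C8-C6 drops to a single bond. C7-C3, triple on the left of the arrow, stands double in the product. The carbons C6, C7, C3 and C8 make up a four-membered ring in `C[C:7]1=[C:3](C(F)(F)F)[C:8](Cl)(Cl)[C:6]1=O`, and the ring keeps the oxygen on C6 and both chlorines on C8.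

A drawing leaves two things open. How high is the barrier of this step, and how far does that number differ from level to level? A sceptic asks first where the structures come from. The saddle point and the minima on both sides were optimised at B3LYP-D3(BJ)/def2-SVP, and every other level named here is a single point on those structures. Before any number, a convention is needed: here the level is B3LYP-D3(BJ)/def2-SVP in the gas phase, energies are told in electronic energy and a barrier is measured from the separated molecules, save where something else is named.

What does each of the other levels do to the barrier? For the first of them, with B3LYP-D3(BJ)/def2-SVP as the reference, M06-2X/6-31G(d)//B3LYP-D3(BJ)/def2-SVP gives a barrier, counted from the separated molecules, that is 4.2 kcal/mol higher, in electronic energy in the gas phase. Next, with B3LYP-D3(BJ)/def2-SVP as the reference, PBE0-D3(BJ)/def2-TZVP//B3LYP-D3(BJ)/def2-SVP moves the barrier, counted from the separated molecules, by no more than 0.4 kcal/mol, in electronic energy in the gas phase: the two values count as about the same. Last in the row, with B3LYP-D3(BJ)/def2-SVP as the reference, ωB97M-V/def2-TZVP//B3LYP-D3(BJ)/def2-SVP gives a barrier, counted from the separated molecules, that is 7.2 kcal/mol higher, in electronic energy in the gas phase.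

A shift is a difference, so what are the barriers themselves? The reference is a barrier of 16.5 kcal/mol at B3LYP-D3(BJ)/def2-SVP in the gas phase, in electronic energy, above the separated molecules. Beside it comes a barrier of 20.7 kcal/mol at M06-2X/6-31G(d)//B3LYP-D3(BJ)/def2-SVP in the gas phase, in electronic energy, above the separated molecules. Then comes a barrier of 16.1 kcal/mol at PBE0-D3(BJ)/def2-TZVP//B3LYP-D3(BJ)/def2-SVP in the gas phase, in electronic energy, above the separated molecules. The row closes with a barrier of 23.7 kcal/mol at ωB97M-V/def2-TZVP//B3LYP-D3(BJ)/def2-SVP in the gas phase, in electronic energy, above the separated molecules.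

One question remains: how far apart in energy do the two sides of the drawing lie? The reference here is a reaction energy of -57.5 kcal/mol at B3LYP-D3(BJ)/def2-SVP in the gas phase, in electronic energy, between the separate, relaxed molecules of the two sides. Single points on those minima bring a reaction energy of -59.2 kcal/mol at M06-2X/6-31G(d)//B3LYP-D3(BJ)/def2-SVP in the gas phase, in electronic energy, between the separate, relaxed molecules of the two sides and a reaction energy of -59.2 kcal/mol at PBE0-D3(BJ)/def2-TZVP//B3LYP-D3(BJ)/def2-SVP in the gas phase, in electronic energy, between the separate, relaxed molecules of the two sides. The last single point brings a reaction energy of -55.3 kcal/mol at ωB97M-V/def2-TZVP//B3LYP-D3(BJ)/def2-SVP in the gas phase, in electronic energy, between the separate, relaxed molecules of the two sides.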